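Looking at `CC[N-:3]/[N+:8](C)=[N:5]/C.N#C[C:4]#[C:6]C#N>>CC[N:3]1[N:8](C)[N:5](C)[C:4](C#N)=[C:6]1C#N`, the forecaster thought at once of an anionic nitrogen meeting an alkyne with a cyano group on each carbon. The step drawn here, read from left to right, is a 1,3-dipolar cycloaddition of an azimine to an alkyne. Partner A is `CC[N-:3]/[N+:8](C)=[N:5]/C`, which bears N3, N5 and N8, and partner B is `N#C[C:4]#[C:6]C#N`, which bears C4 and C6.

What has to be known before anything can be estimated? The drawing settles a good deal. N3 bears the ethyl group and the formal negative charge, N8 bears a methyl group and the formal positive charge, and N5 bears the other methyl group and is drawn double to N8. C4 and C6 are the two ends of the triple bond, and each carries one cyano group. Two bonds form, N5-C4 and N3-C6, and they close a five-membered ring of N3, N8, N5, C4 and C6, with a double bond drawn between C4 and C6 in the product, while N5-N8 drops to a single bond. What the drawing leaves open is how high the climb is and what the saddle point looks like.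

The forecaster reasoned that a nitrogen anion and an alkyne with two cyano groups should be a very good electronic match. Counted from the preformed complex, the barrier should then be low. The forecaster thought that N3 should be the most nucleophilic atom and should have advanced furthest toward C6. It reasoned that N5 should trail toward C4 because it belongs to the cationic azo fragment. The N3 to C6 distance should therefore be distinctly the shorter one, and the N5 to C4 distance should stay clearly longer. A low barrier and a strongly exothermic ring closure should also place the transition state early.

How high is the climb, and what is it made of? What follows is electronic energy at ωB97M-V/def2-TZVP on geometries from B3LYP-D3(BJ)/def2-SVP in the gas phase, with each barrier counted from the complex of the two partners, wherever nothing else is named. The climb can be split into the cost of distorting each molecule and the attraction between them. The 20.6 kcal/mol of electronic energy to distort partner A, the 13.3 kcal/mol of electronic energy to distort partner B and the electronic interaction energy of -25.9 kcal/mol between them add up to the barrier of 8.0 kcal/mol in electronic energy above the separated molecules at B3LYP-D3(BJ)/def2-SVP in the gas phase. The calculation then puts the climb at a 5.3 kcal/mol barrier at ωB97M-V/def2-TZVP//B3LYP-D3(BJ)/def2-SVP in the gas phase, in electronic energy, above the complex of the two partners. The blind forecast of 10.0 kcal/mol for the barrier in electronic energy above the complex of the two partners at ωB97M-V/def2-TZVP//B3LYP-D3(BJ)/def2-SVP in the gas phase came out 4.7 kcal/mol too high.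

What energy balance closes the step? The ring closure comes with a reaction energy of -55.6 kcal/mol at ωB97M-V/def2-TZVP//B3LYP-D3(BJ)/def2-SVP in the gas phase, in electronic energy, between the minima at the two ends of the path.

Next comes the geometry of the saddle point. The optimised structure has N5-C4 at 2.14 Å at the transition state. The forecast of 2.45 Å for N5-C4 came out 0.31 Å too long. For the other forming bond the same structure has N3-C6 at 2.18 Å. The forecast of 2.15 Å for N3-C6 came out 0.03 Å too short, which counts as a hit. Set side by side, N5-C4 at the transition state, 2.14 Å, is shorter than N3-C6, 2.18 Å. And what do these contacts become in the product? The ring has N5-C4 at 1.41 Å at the product end of the path and N3-C6 at 1.41 Å.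

A length is one measure of a bond, and a bond order is another. Charges are IAO charges and bond orders are Wiberg bond orders in the IAO basis, at B3LYP-D3(BJ)/def2-SVP. The saddle point carries N5-C4 with a bond order of 0.31 at the transition state and N3-C6 with a bond order of 0.29. Among the bonds already present in the two molecules, it has C4-C6 with a bond order of 2.18, N5-N8 with a bond order of 1.33 and N3-N8 with a bond order of 1.35. How do these orders compare with the product? N5-C4 has covered 26% of the way to its product bond order at the transition state, and N3-C6 has covered 24% of the way to its product bond order. As for the two forming bonds set against each other, at the transition state, N5-C4 and N3-C6 are about equally far along. On average the two forming bonds stand at 25% of their change in bond order at the transition state. One question remains, the place of the saddle point along the path. The blind forecast that the transition state would be early holds: the transition state is early.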